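Let us begin with what the forecaster could see, and what it could not. It had the two structures, the bonds that change, the level, the medium and the question. It had no number from the calculation. You now get the same view, so read the step with me, with labels on the reacting atoms: `CC(C)/[CH:3]=[S+:9]/[O-:2].CC(C)(C)[C:6]#[CH:8]>>CC(C)[C@H:3]1[S:9][O:2][CH:8]=[C:6]1C(C)(C)C`.

The step drawn here, read from left to right, is a 1,3-dipolar cycloaddition of a sulfine (a thiocarbonyl oxide) to an alkyne.

Partner A is `CC(C)/[CH:3]=[S+:9]/[O-:2]`, which bears O2, C3 and S9, and partner B is `[CH:8]#[C:6]C(C)(C)C`, which bears C6 and C8.

What can you read off the drawing? In partner A, C3 carries an isopropyl group and one hydrogen, and it has a double bond to the positively charged S9. S9 in turn carries the negatively charged O2. In partner B, C6 carries a tert-butyl group and has a triple bond to the terminal carbon C8. Two bonds form, C3-C6 and O2-C8, and they close a five-membered ring that runs C3, S9, O2, C8, C6 and back to C3. In the product C6 and C8 are joined by a double bond, S9 has single bonds to C3 and O2, and C3 is a stereocentre.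

What does the drawing leave open? It leaves open how long the new contacts are at the saddle point, how far the bonds have come there, and how high the barrier is. So follow the forecaster's reasoning on these.

The forecaster expected the isopropyl group on C3 and the tert-butyl group on C6 to meet across the forming bond C3-C6. It reasoned that this bond should stay long at the transition state. It thought the small oxygen end of partner A would reach the terminal carbon C8 more easily.

And the height of the climb? The forecaster judged sulfines moderately reactive and alkynes poor partners for them. It expected the closing ring to add further cost. The forecaster reasoned that trading the triple bond for two sigma bonds would supply a strong driving force, and it concluded that the transition state should be central. From these considerations the forecaster inferred a figure for the barrier and a distance for each new bond.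

Now to the calculation, one item at a time. Take the carbon-carbon contact, where the optimised saddle point has a C3-C6 distance of 2.39 Å at the transition state. The forecast of 2.30 Å for C3-C6 is 0.09 Å shorter than the calculated value and counts as a hit.

Move across the ring to the oxygen end, and you find an O2-C8 distance of 2.02 Å. The forecast of 2.15 Å for O2-C8 is 0.13 Å longer than the calculated value and counts as a hit.

For scale, the closed ring shows a C3-C6 distance of 1.53 Å at the product end of the path and an O2-C8 distance of 1.36 Å.

Next, look at the bonds themselves. The charges are IAO charges and the bond orders are of Wiberg's kind, in the IAO basis, at B3LYP-D3(BJ)/def2-SVP. What do the new bonds show at the saddle point? You read a bond order of 0.31 for C3-C6 at the transition state and a bond order of 0.36 for O2-C8. In the old framework the same structure has a bond order of 1.36 for C3-S9, a bond order of 2.47 for C6-C8 and a bond order of 1.13 for S9-O2.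

How far is that along the way? C3-C6 has covered 31% of the way to its product bond order, and O2-C8 has covered 32% of the way to its product bond order. On average the two forming bonds stand at 32% of their change in bond order. And the look of the saddle point as a whole? The blind forecast that the transition state would be central does not hold: the transition state is early.

That leaves the energies. Barriers are counted from the complex of the two partners; unless something else is named they are given in enthalpy, in the gas phase, at M06-2X/def2-TZVP//B3LYP-D3(BJ)/def2-SVP.

Where does the cost of reaching the saddle point sit? Each partner pays for its new shape: the electronic distortion energy of partner A at B3LYP-D3(BJ)/def2-SVP in the gas phase, 11.3 kcal/mol, is smaller than that of partner B, 14.7 kcal/mol. Against that stands an electronic interaction energy of -11.1 kcal/mol between the two distorted partners at the transition state at B3LYP-D3(BJ)/def2-SVP in the gas phase. The 11.3 kcal/mol of electronic energy to distort partner A, the 14.7 kcal/mol of electronic energy to distort partner B and the electronic interaction energy of -11.1 kcal/mol between them add up to the barrier of 14.9 kcal/mol in electronic energy above the separated molecules at B3LYP-D3(BJ)/def2-SVP in the gas phase.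

Look at the far end of the path for a moment, and you find a reaction energy of -43.5 kcal/mol in enthalpy between the minima at the two ends of the path at M06-2X/def2-TZVP//B3LYP-D3(BJ)/def2-SVP in the gas phase.

Finally, how high is the climb from the complex? The calculation arrives at a barrier of 29.4 kcal/mol in enthalpy above the complex of the two partners at M06-2X/def2-TZVP//B3LYP-D3(BJ)/def2-SVP in the gas phase. The blind forecast of 22.0 kcal/mol for the barrier in enthalpy above the complex of the two partners at M06-2X/def2-TZVP//B3LYP-D3(BJ)/def2-SVP in the gas phase lies 7.4 kcal/mol under the calculated value.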